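Exam task: follow the reaction `C[N:6]1[C:7](=[O:3])[C:1](=O)[C:2](Cl)=[C:9]1c1ccc(Br)cc1>>C/[N:6]=[C:9](\c1ccc(Br)cc1)[C:2](Cl)=[C:1]=O.[C-:7]#[O+:3]` along its path, from the drawn structures to the barrier and the reaction energy.

The reactant has a five-membered ring. Its ring atoms are N6, C7, C1, C2 and C9, linked in that order. N6 carries a methyl group, C7 carries the carbonyl oxygen O3, and C1 carries a second carbonyl oxygen, so two carbonyl groups are neighbours in the ring. C2 carries a chlorine atom, C9 carries the bromophenyl group, and C2 and C9 are joined by the ring's carbon-carbon double bond. C7 is the atom that holds both ring bonds cut in the drawing: N6-C7 on one side and C7-C1 on the other. As drawn, these two bonds break and none forms, so C7 leaves the ring with O3 as carbon monoxide. C7-O3 is drawn double in the reactant and triple in carbon monoxide. In the remaining fragment, N6-C9 rises to a double bond, C2-C9 drops to a single bond and C1-C2 rises to a double bond. C1 ends with two double bonds, one to C2 and one to its oxygen. The chlorine atom stays on C2 and the bromophenyl group stays on C9.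

The step drawn here, read from left to right, is a loss of carbon monoxide from a pyrrole-2,3-dione to an imidoylketene.

The path can now be followed. Energies are given in electronic energy at B3LYP-D3(BJ)/def2-SVP in the gas phase, unless something else is named, and a barrier is counted from the minimum at the reactant end of the path. Bond orders are Wiberg bond orders in the IAO basis. The path has a single stage. The atom to watch is C7, with its bonds to N6 and C1. At 2% of the stretch of the path in which the bonds change the electronic energy at B3LYP-D3(BJ)/def2-SVP in the gas phase is 10.5 kcal/mol above the minimum at the reactant end of the path, with N6-C7 at 1.42 Å (bond order 1.08), C7-C1 at 1.70 Å (0.78).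

Where does the transition state lie? The transition state comes at 61% of the stretch of the path in which the bonds change. How far have the bond changes come there? Judged by how far the bond changes have come at the transition state, 77% on average (under 40% early, over 60% late), the transition state is late; the per cent of the stretch says where it lies on the way, which is another measure. How high is the barrier? In the calculation the step carries a barrier in electronic energy above the minimum at the reactant end of the path at B3LYP-D3(BJ)/def2-SVP in the gas phase that comes to 50.5 kcal/mol. Beside it stands a barrier in electronic energy above the minimum at the reactant end of the path at ωB97M-V/def2-TZVP//B3LYP-D3(BJ)/def2-SVP in the gas phase that comes to 47.4 kcal/mol.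

Once more the bonds to read are N6-C7 and C7-C1. At 98% of the stretch of the path in which the bonds change the electronic energy at B3LYP-D3(BJ)/def2-SVP in the gas phase is 47.1 kcal/mol above the minimum at the reactant end of the path, with N6-C7 at 2.52 Å (bond order 0.10), C7-C1 at 2.77 Å (0.04). At 98% of that stretch the path is not yet at its end: the energy there lies 4.3 kcal/mol above the minimum at the product end of the path. The step as a whole has a reaction energy of 42.8 kcal/mol in electronic energy between the minima at the two ends of the path at B3LYP-D3(BJ)/def2-SVP in the gas phase. On the same geometries the more reliable ωB97M-V/def2-TZVP gives this step a reaction energy of +33.9 kcal/mol.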